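`CO[C@H:9](C)[CH2:8][S@:1](C)=[O:6]`

The bonds H9-O6, H9-C9, C8-S1, C9-C8 and S1-O6 are those that change in the reaction `CO[C@H:9](C)[CH2:8][S@:1](C)=[O:6]>>CO[C:9](C)=[CH2:8].C[S:1][OH:6]`. The step drawn here, read from left to right, is a sulfoxide syn elimination. The reactant is one open-chain molecule, a methyl sulfoxide that carries a methoxy-substituted carbon chain. S1 bears three groups: a methyl group, the oxygen O6, drawn doubly bonded to it, and the methylene carbon C8. C8 carries two unnamed hydrogens and links S1 to C9. C9 bears four groups: C8, a methyl group, a methoxy group and a single hydrogen, H9. Both C9 and S1 are drawn as stereocentres with a defined configuration. The two atoms at the ends of the change are therefore H9 on C9 and O6 on S1, and C8 stands between C9 and S1 in the chain. One bond forms, H9-O6, and it joins the hydrogen of C9 to the sulfur-bound oxygen. Two bonds break: H9-C9 and C8-S1. C9-C8 rises to a double bond, and S1-O6 drops to a single bond. The methoxy group, both methyl groups and the two hydrogens on C8 keep their bonds throughout the step. One molecule gives two. One product is an enol ether, with the new double bond C9-C8: C9 now bears the methoxy and methyl groups, and C8 is a methylene end. The other is methanesulfenic acid, in which the former H9 now stands on O6, and S1 bears its methyl group and O6. Both barriers are electronic energies in the gas phase, counted from the reactant at its lowest located minimum, on geometries from B3LYP-D3(BJ)/def2-SVP. +0.2 kcal/mol: by so much this step's barrier moves from B3LYP/def2-SVP, 27.2 kcal/mol, to B3LYP-D3(BJ)/def2-SVP, 27.4 kcal/mol. Over 48 steps of the class, computed alike, that change has a median of +0.7 kcal/mol; its middle eight tenths run from -0.3 kcal/mol to +1.4 kcal/mol: this step lies inside that span. What to allow for on a next step of this class computed alike: 1.0 kcal/mol around the barrier at B3LYP/def2-SVP with the class's median added, as in eight of ten or more of these steps. On this step itself 27.2 kcal/mol with the median added gives 27.9 kcal/mol, 0.5 kcal/mol from the 27.4 kcal/mol at B3LYP-D3(BJ)/def2-SVP: within that allowance; with nothing added the two barriers lie 0.2 kcal/mol apart; this step is one of the 48 steps counted. On the same geometries the more reliable ωB97M-V/def2-TZVP gives this step a barrier of 39.7 kcal/mol.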